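What does exchanging the trifluoromethyl group for an ethoxycarbonyl group do to the addition of a ketene to cyclobutanone, both at the barrier and at the transition state? The trifluoromethyl member is drawn as `FC(F)(F)[C:10]([CH:2]=[C:5]=[O:4])=[O:3].C1C[C:9](=[O:1])C1>>FC(F)(F)[C:10]1=[CH:2][C:5](=[O:4])[O:1][C:9]2(CCC2)[O:3]1`, the ethoxycarbonyl member as `CCOC(=O)[C:10](=[O:3])[CH:2]=[C:5]=[O:4].C1C[C:9](=[O:1])C1>>CCOC(=O)[C:10]1=[CH:2][C:5](=[O:4])[O:1][C:9]2(CCC2)[O:3]1`. In both ketenes the varied group sits on C10, a carbonyl carbon. C10 is bonded to O3 and to C2, and C2 is bonded in turn to C5. Two bonds form: O3-C9 and C5-O1. On the way C10-C2 rises to a double bond, while O3-C10, C2-C5 and C9-O1 each drop to a single bond. C10 gains no new partner, yet it stands next to O3, one end of the chain, and two bonds from C5, the other end.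

From the structures one would expect O1 to add to C5, and the barrier should hang mainly on how electron-poor C5 is. The forecaster reasoned that the trifluoromethyl group would withdraw by induction alone and focus its pull on C5. The forecaster thought that the ethoxycarbonyl group would also withdraw, but that its alkoxy oxygen would return some density and spread the demand over a longer path. The forecaster expected the trifluoromethyl member to have the lower barrier. The forecaster reasoned that both groups withdrew electrons and that the reaction centre stood several bonds away, and it judged that these two points would limit the gap between the barriers.

Unless something else is named, an energy here is an electronic energy at ωB97M-V/def2-TZVP on geometries from B3LYP-D3(BJ)/def2-SVP in the gas phase, and a barrier is counted from the separated molecules. The blind forecast that the trifluoromethyl member would have the lower barrier holds: the barrier in electronic energy above the separated molecules at ωB97M-V/def2-TZVP//B3LYP-D3(BJ)/def2-SVP in the gas phase for the trifluoromethyl member, 0.5 kcal/mol, is lower than that for the ethoxycarbonyl member, 4.2 kcal/mol. As for the distance between the two members, the blind forecast of 2.0 kcal/mol for the gap by which the trifluoromethyl member would lie below the other, both barriers taken in electronic energy above the separated molecules at ωB97M-V/def2-TZVP//B3LYP-D3(BJ)/def2-SVP in the gas phase, came out 1.7 kcal/mol too small, which counts as a hit. Passing from the trifluoromethyl group to the ethoxycarbonyl group on C10, the barrier in electronic energy above the separated molecules at ωB97M-V/def2-TZVP//B3LYP-D3(BJ)/def2-SVP in the gas phase of the ethoxycarbonyl member lies 3.7 kcal/mol above that of the trifluoromethyl member.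

The transition states come next. O3-C9 is the new bond beside the varied group, and C5-O1 is the new bond at the other end of the chain. By bond order is meant the Wiberg bond order in the IAO basis, at B3LYP-D3(BJ)/def2-SVP. At the saddle points, the transition state is early in both members. For the progress of the two new bonds, the two members are about the same in the mean share of their change in bond order that the two forming bonds have made, the share of its change in bond order that O3-C9 has made and the share of its change in bond order that C5-O1 has made, all at the transition state. Within the trifluoromethyl member, C5-O1 is further along than O3-C9 at the transition state of the trifluoromethyl member. On how evenly the two new bonds change, the synchronicity at the transition state of the ethoxycarbonyl member, 0.64, is larger than that at the transition state of the trifluoromethyl member, 0.52. For the end of the step, the reaction energy in electronic energy between the separate, relaxed molecules of the two sides at ωB97M-V/def2-TZVP//B3LYP-D3(BJ)/def2-SVP in the gas phase for the trifluoromethyl member, -29.1 kcal/mol, is lower than that for the ethoxycarbonyl member, -26.8 kcal/mol. For the method that supplied the geometries, the barrier in electronic energy above the separated molecules at B3LYP-D3(BJ)/def2-SVP in the gas phase for the ethoxycarbonyl member, -0.9 kcal/mol, is higher than that for the trifluoromethyl member, -4.7 kcal/mol.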